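Start with what sits on the reacting atoms. The three-atom partner `[CH:9]#[N+:5][NH-:2]` carries only hydrogens: one on the carbon end C9 and one on the nitrogen end N2, with N5 between them. The alkyne `c1ccc([C:6]#[CH:4])nc1` has a hydrogen on C4 and a pyridine ring on C6, attached at the ring carbon next to the pyridine nitrogen. Two new bonds are needed: C9-C4 forms and N2-C6 forms, which closes the five-membered ring of `c1ccc(-[c:6]2[nH:2][n:5][cH:9][cH:4]2)nc1`.

How high is the climb? The forecaster reasoned that the pyridyl group would pull electrons from the alkyne and help the dipole push electrons into it. It reasoned that an unsubstituted dipole should need only a small distortion to react, so the barrier was expected to be low. For the reaction energy, the forecaster argued that two pi bonds would be traded for two sigma bonds while a high-energy dipole is given up for a pyrazole ring. It thought that the alkyne's lost conjugation with the pyridine would offset some of this gain, and that the new link between the two rings would recover part of it.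

A word on conventions: energies are given in electronic energy at ωB97M-V/def2-TZVP//B3LYP-D3(BJ)/def2-SVP in the gas phase, unless something else is named, and a barrier is counted from the separated molecules. For this saddle point the calculation finds a barrier of 7.1 kcal/mol in electronic energy above the separated molecules at ωB97M-V/def2-TZVP//B3LYP-D3(BJ)/def2-SVP in the gas phase. On that height, the blind forecast of 10.0 kcal/mol for the barrier in electronic energy above the separated molecules at ωB97M-V/def2-TZVP//B3LYP-D3(BJ)/def2-SVP in the gas phase lies 2.9 kcal/mol over the calculated value. The product side comes out with a -117.2 kcal/mol reaction energy in electronic energy between the separate, relaxed molecules of the two sides at ωB97M-V/def2-TZVP//B3LYP-D3(BJ)/def2-SVP in the gas phase. The blind forecast of -72.0 kcal/mol for the reaction energy in electronic energy between the separate, relaxed molecules of the two sides at ωB97M-V/def2-TZVP//B3LYP-D3(BJ)/def2-SVP in the gas phase lies 45.2 kcal/mol over the calculated value.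

The same saddle point can be quoted in other kinds of energy. Step by step, going from electronic energy to electronic energy with zero-point energy at B3LYP-D3(BJ)/def2-SVP in the gas phase raises the barrier, counted from the separated molecules, by 1.1 kcal/mol. The enthalpy of activation is the heat content of the transition state minus that of the starting materials, thermal energy included. Here going from electronic energy to enthalpy at B3LYP-D3(BJ)/def2-SVP in the gas phase moves the barrier, counted from the separated molecules, by 0.6 kcal/mol, which counts as about the same. With the full free-energy treatment the result is a barrier of 18.2 kcal/mol in free energy (low modes after Grimme, 1 M) above the separated molecules at ωB97M-V/def2-TZVP//B3LYP-D3(BJ)/def2-SVP in the gas phase.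

Then there is the question of where the count begins. The two partners form a complex on the way in, and from there the calculation has a barrier of 14.0 kcal/mol in electronic energy above the complex of the two partners at ωB97M-V/def2-TZVP//B3LYP-D3(BJ)/def2-SVP in the gas phase.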